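`C[C:1]1=[C:5](c2ccccc2)[N:2](C)[C:3](=[O:7])[C:6]1=O`

Question: which bonds change between the labelled atoms of this reaction, and what does each reacting atom bear on either side of it?

A methyl group sits on C1, a phenyl group on C5 and a methyl group on N2 in the reaction `C[C:1]1=[C:5](c2ccccc2)[N:2](C)[C:3](=[O:7])[C:6]1=O>>C[C:1](/[C:5](c1ccccc1)=[N:2]/C)=[C:6]=O.[C-:3]#[O+:7]`. The step drawn here, read from left to right, is a loss of carbon monoxide from a pyrrole-2,3-dione to an imidoylketene.

The reactant is a five-membered ring of C1, C5, N2, C3 and C6. C1 and C5 are joined by a double bond, and the two remaining ring carbons are both carbonyl carbons: C3 bears O7, and C6 bears an oxygen that carries no label. C3 stands between N2 and C6, and C6 is bonded to C1, so the two carbonyl carbons are neighbours in the ring.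

Two ring bonds break, N2-C3 and C3-C6, and both of them end at C3. C3 leaves the ring with O7 as a separate molecule, and the ring is open. C3-O7, a double bond in the reactant, is a triple bond in carbon monoxide, drawn with a formal negative charge on C3 and a formal positive charge on O7. N2-C5 rises to a double bond; C5 keeps its phenyl group and N2 its methyl group. C1-C5 drops to a single bond. C6-C1 rises to a double bond, so C1, still bearing its methyl group, forms the ketene end with C6, and C6 is now bonded to C1 and its oxygen alone.

In this class one molecule passes through the saddle point; level, geometries and harmonic frequencies: B3LYP-D3(BJ)/def2-SVP, gas phase; both barriers count from the reactant at its lowest located minimum. The energy that vibrations keep at absolute zero, the zero-point energy, differs between starting point and saddle point: that difference is added. 50.7 kcal/mol in electronic energy, 47.2 kcal/mol with zero-point energy: a correction of -3.5 kcal/mol. Over 176 counted reactions of the class: a median of -3.5 kcal/mol, -3.7 kcal/mol to -3.2 kcal/mol for four in five. What to try on a further reaction of the class: take off 3.5 kcal/mol, allow a margin of 0.3 kcal/mol; at least four cases in five stayed inside that. For this reaction the median correction gives 47.2 kcal/mol, the computed barrier 47.2 kcal/mol: a gap of 0.0 kcal/mol, inside the margin.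

How often such an estimate holds was counted on some computed cases of the class; for further cases it may hold less often.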